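The forecaster could see the drawn structures and the bonds that change, but it saw no number of the calculation. The step as drawn is `C[c:3]1[n:7][n:4](-c2ccccc2Cl)[c:1](=O)[o:9]1>>C[C:3]#[N+:7][N-:4]c1ccccc1Cl.O=[C:1]=[O:9]`. As drawn, from left to right, this step is a loss of carbon dioxide from a 1,3,4-oxadiazol-2(3H)-one to a nitrile imine. The ring of the reactant holds five atoms: O9, C3, N7, N4 and C1. C3 carries the methyl group, N4 carries the chlorophenyl group, and C1 carries an oxygen outside the ring. C3-O9 breaks and N4-C1 breaks, and the drawing shows no new bond between atoms that were apart. C1 leaves with O9 and its outer oxygen as carbon dioxide. The other fragment is a chain of C3, N7 and N4, with a triple bond between C3 and N7, a positive formal charge on N7 and a negative formal charge on N4.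

From these structures the forecaster reasoned that the nitrile imine would be a high-energy product. The step should therefore be clearly uphill, and the transition state should sit late along the path with both breaking bonds considerably stretched. The forecaster argued that the climb would stem almost entirely from bond cleavage since no new bond would form. The forecaster judged that the methyl and chlorophenyl groups would matter only slightly for its height. The two breaking bonds were expected to stretch unevenly. The forecaster reasoned that the lone pair on N4 would ease the cleavage of N4-C1 and that the chlorophenyl group would accept some of the negative charge on that nitrogen. C3-O9 was thought to trail because the methyl group on C3 would offer little stabilization and C3 would have to rehybridize as its triple bond to N7 formed. The forecaster expected N4-C1 to be the longer of the two at the transition state and C3-O9 to be the shorter but clearly stretched.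

How high does the path climb? Unless something else is named, an energy here is an electronic energy at ωB97M-V/def2-TZVP on geometries from B3LYP-D3(BJ)/def2-SVP in the gas phase, and a barrier is counted from the reactant at its lowest located minimum. The two sides of the step are separated by a reaction energy of 46.0 kcal/mol in electronic energy between the separate, relaxed molecules of the two sides at ωB97M-V/def2-TZVP//B3LYP-D3(BJ)/def2-SVP in the gas phase. On the geometries optimised at B3LYP-D3(BJ)/def2-SVP, the saddle point's and those of the minima on both sides, the barrier in electronic energy above the reactant at its lowest located minimum in the gas phase comes to 50.8 kcal/mol at B3LYP-D3(BJ)/def2-SVP, 51.9 kcal/mol at B3LYP/6-31G(d), 51.9 kcal/mol at B3LYP-D3(BJ)/6-31G(d), 55.8 kcal/mol at PBE0-D3(BJ)/def2-TZVP and 57.0 kcal/mol at ωB97M-V/def2-TZVP. The blind forecast of 42.0 kcal/mol for the barrier in electronic energy above the reactant at its lowest located minimum at ωB97M-V/def2-TZVP//B3LYP-D3(BJ)/def2-SVP in the gas phase came out 15.0 kcal/mol too low.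

Continuum media enter next. Going from the gas phase to the SMD (solvation model based on density) continuum model of acetonitrile at B3LYP-D3(BJ)/def2-SVP, in electronic energy, lowers the barrier, counted from the reactant at its lowest located minimum, by 2.5 kcal/mol. Going from the gas phase to the SMD (solvation model based on density) continuum model of toluene at B3LYP-D3(BJ)/def2-SVP, in electronic energy, lowers the barrier, counted from the reactant at its lowest located minimum, by 1.4 kcal/mol.

What does the top of the path look like? The saddle point has a single imaginary frequency of 341i cm-1. The path has a single stage. The path runs from a C3-O9 distance of 1.36 Å at the reactant end of the path to a C3-O9 distance of 2.30 Å at the transition state. The forecast of 1.85 Å for C3-O9 came out 0.45 Å too short. The other breaking bond runs from an N4-C1 distance of 1.38 Å at the reactant end of the path to an N4-C1 distance of 1.74 Å at the transition state. The forecast of 2.05 Å for N4-C1 came out 0.31 Å too long.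

How far has each bond gone in its change? By bond order is meant the Wiberg bond order in the IAO basis, by charge the IAO charge, at B3LYP-D3(BJ)/def2-SVP. The two breaking bonds appear as C3-O9 with a bond order of 0.15 at the transition state and N4-C1 with a bond order of 0.55. The bonds inside the two fragments appear as C3-N7 with a bond order of 2.25, C1-O9 with a bond order of 1.59 and N7-N4 with a bond order of 1.23. In the motion across the saddle point, C3-O9 makes up 64% of the stretching of the two breaking bonds in the imaginary mode, and N4-C1 makes up 36% of the stretching of the two breaking bonds in the imaginary mode. Along the path C3-O9 changes before N4-C1, and at the transition state, N4-C1 is less advanced than C3-O9. The structure at the top has a synchronicity of 0.76 at the transition state. C3-O9 stands at 86% of its change in bond order at the transition state, and N4-C1 stands at 52% of its change in bond order. The two breaking bonds have made 69% of their change in bond order on average. The blind forecast that the transition state would be late holds: this is a late transition state.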